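Which bonds change in the step `C[C@@H:7]1[CH:6]=[C:9](F)[CH2:8][S:2]1(=O)=O>>C/[CH:7]=[CH:6]/[C:9](F)=[CH2:8].O=[S:2]=O`, and what barrier does the calculation give for it? As drawn, a methyl group and one hydrogen sit on C7, a stereocentre bonded to S2 and C6. Fluorine sits on C9, and one hydrogen sits on C6, the other alkene carbon. C8 is a methylene carbon between C9 and S2. Besides C7 and C8, S2 carries two oxo oxygens. As drawn, from left to right, this step is a cheletropic loss of sulfur dioxide from a 3-sulfolene to a diene.

The reactant `C[C@@H:7]1[CH:6]=[C:9](F)[CH2:8][S:2]1(=O)=O` is a single five-membered ring of four carbons and one sulfur, with its one double bond between C6 and C9. The products are two molecules: the open-chain diene `[CH2:8]=[C:9](F)/[CH:6]=[CH:7]/C` and sulfur dioxide `O=[S:2]=O`. Two bonds break, both at S2: C7-S2 and C8-S2. No bond forms between atoms that are apart in the reactant. The other three changes lie along the chain of four carbons C7, C6, C9 and C8. C7-C6 rises to a double bond, C9-C8 rises to a double bond, and C6-C9 drops to a single bond. In the diene, these two new double bonds are joined by C6-C9. C7 now bears the methyl group and one hydrogen and is no longer a stereocentre, with the methyl group and C9 drawn trans across C7-C6. C8 is a methylene end, and C9 bears the fluorine between the two double bonds. S2 is now bonded to its two oxygens alone.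

Counted from the reactant at its lowest located minimum: electronic energies, gas phase, geometries from B3LYP-D3(BJ)/def2-SVP throughout. 29.4 kcal/mol at M06-2X/def2-TZVP, 31.2 kcal/mol at ωB97M-V/def2-TZVP: this step's barrier moves by +1.8 kcal/mol between the two. Its class, 477 steps computed alike, has a median of +2.1 kcal/mol for that change, with eight of ten from +1.7 kcal/mol to +2.7 kcal/mol: this step lies inside that span. A next step of this class computed alike: its barrier at M06-2X/def2-TZVP plus the class's median, give or take 0.6 kcal/mol, is what to expect at ωB97M-V/def2-TZVP: it held in eight of ten or more of these steps. For this step the sum is 31.5 kcal/mol and the barrier at ωB97M-V/def2-TZVP 31.2 kcal/mol: 0.3 kcal/mol apart, within the allowance.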